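Exam question: in `C=[C:4]=[CH:6][CH2:2][O:1]C>>C=[C:4]([O:1]C)[CH:6]=[CH2:2]`, with O1-C4 to be made and C2-O1 to be broken, how much does the barrier differ between two kinds of calculation, where does this step stand among its like, and what allowance does a next step of the class need?

The steps classed with this one are steps that start from one molecule, taken from two public data sets and computed anew; they share one pattern of bonds with it: a carbon-oxygen bond forms, a carbon-oxygen bond breaks, a carbon-carbon single bond becomes a double bond and a carbon-carbon double bond becomes a single bond. In the steps of one class the same bonds change and the same ones share an atom; the members have at most 10 non-hydrogen atoms.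

The reactant is an allene that carries a methoxymethyl group: C4 is the central carbon, doubly bonded to a methylene end and to C6. C6 bears one hydrogen and a single bond to C2, a methylene carbon. C2 holds O1, and O1 carries the methyl group. The oxygen leaves C2 and lands on the central allene carbon C4, taking its methyl group with it. In the same step, C6-C4 drops to a single bond and C2-C6 rises to a double bond. At the saddle point, O1, C2, C6 and C4 form a ring of four atoms. The product is a butadiene: C4 now bears the methoxy group beside its methylene end, and C2, free of oxygen, is the second methylene end of the diene.

The geometries come from B3LYP-D3(BJ)/def2-SVP; the barriers, electronic energies in the gas phase, count from the minimum at the reactant end of the path. -0.7 kcal/mol: by so much this step's barrier moves from B3LYP/def2-SVP, 59.9 kcal/mol, to B3LYP-D3(BJ)/def2-SVP, 59.2 kcal/mol. Eight of ten of the 302 steps of its class computed alike show a move between -1.1 kcal/mol and +0.2 kcal/mol, with a median of -0.4 kcal/mol: this step lies inside that span. In the median the class hardly moves, by -0.4 kcal/mol: what matters is the allowance; for a next step computed alike expect the barrier at B3LYP-D3(BJ)/def2-SVP within 0.7 kcal/mol of its barrier at B3LYP/def2-SVP plus the class's median: of the steps counted, eight of ten or more bear that out. This step's own barriers, 59.9 kcal/mol at B3LYP/def2-SVP and 59.2 kcal/mol at B3LYP-D3(BJ)/def2-SVP, differ by 0.7 kcal/mol; adding the median gives 59.5 kcal/mol and leaves 0.3 kcal/mol: within the allowance. This step belongs to the 302 steps counted.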